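The drawing is `O[C@@H]1C[C@@H:4]1[CH2:8][OH:9]>>OC1C[CH2:4]1.[O:9]=[CH2:8]`. On C4 of the three-carbon ring sits a hydroxymethyl side chain, C8 with its two hydrogens and then O9 with H9, and right next to C4 in the ring stands a carbon with a hydroxyl group of its own.

A carbon-hydrogen bond forms, a carbon-carbon bond breaks, a hydrogen-oxygen bond breaks and a carbon-oxygen single bond becomes a double bond: this step and the other members of its class, steps that start from one molecule, taken from two public data sets and computed anew, share this pattern of bonds. The class takes in which changing bonds share an atom and leaves out all else in a structure; in size the members go up to 10 non-hydrogen atoms.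

The reactant `[OH:9][CH2:8][C@H:4]1C[C@H]1O` is a diol: one hydroxyl sits directly on the ring, the other at the end of the side chain. C4 has three carbon neighbours, namely C8 and two ring carbons, plus a single hydrogen. H9 moves from O9 to C4: the O9-H9 bond breaks and the C4-H9 bond forms. The C8-C4 bond breaks, which takes the side chain off the ring, and O9-C8 rises to a double bond. At the saddle point the reacting atoms C4, C8, O9 and H9 form a ring of four atoms. Two molecules come out: C4 bears two hydrogens in the ring alcohol `OC1CC1`, and C8 and O9 make up the carbonyl group of formaldehyde, `[CH2:8]=[O:9]`, where O9 bears no hydrogen.

B3LYP-D3(BJ)/def2-SVP, gas phase, for energies, geometries and harmonic frequencies alike; in this class one molecule passes through the saddle point, and both barriers count from the minimum at the reactant end of the path. A barrier with zero-point energy is the electronic barrier plus the change in the energy that vibrations retain at absolute zero. This step's barrier: 91.2 kcal/mol in electronic energy, 85.2 kcal/mol with zero-point energy; the correction is -6.0 kcal/mol. The class is counted over 191 steps: their median correction is -4.9 kcal/mol, and four in five of them fall between -5.7 kcal/mol and -3.9 kcal/mol; the step told here lies under that range. A margin of 1.0 kcal/mol around the electronic barrier less 4.9 kcal/mol took in at least four in five of these steps: keep it for a further step. Here: 91.2 kcal/mol less 4.9 kcal/mol leaves 86.3 kcal/mol, against 85.2 kcal/mol computed: 1.1 kcal/mol apart, outside the margin.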